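In `c1[cH:11][c:7]([O:3][CH2:10][CH:6]=[CH2:1])[c:4](C2CCC2)[cH:8][cH:9]1>>C1=[CH:11][C:7](=[O:3])[C@@:4](C2CCC2)([CH2:1][CH:6]=[CH2:10])[CH:8]=[CH:9]1` two bonds are at stake: C4-C1 forms and O3-C10 breaks. Start with the left side of the drawing. O3 sits on the ring carbon C7 and holds the allyl chain through C10. The other end of that chain, C1, has to reach C4, the ring carbon next to C7 that bears the cyclobutyl group. On the right side, C4 carries both the cyclobutyl group and the allyl chain, and the ring still has its six atoms. C7-O3 rises to a double bond, C10-C6 rises to a double bond, and C6-C1 drops to a single bond. As drawn, from left to right, this step is a Claisen-type [3,3]-sigmatropic rearrangement of an allyl vinyl or allyl aryl ether, sulfide or amine.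

The saddle point and the minima on both sides were optimised at B3LYP-D3(BJ)/def2-SVP, and every other level here is a single point on those structures. At the saddle point, six of the nine labelled atoms form a ring, chair in shape, and a bond that changes lies outside it. How high is the barrier to this step? What is the reaction energy? And how far do those two numbers shift when the level changes?

Unless the sentence names something else, read every energy as electronic energy at B3LYP-D3(BJ)/def2-SVP in the gas phase and every barrier as measured from the reactant at its lowest located minimum. On the optimised structures the calculation gives a 32.8 kcal/mol barrier at B3LYP-D3(BJ)/def2-SVP in the gas phase, in electronic energy, above the reactant at its lowest located minimum. Beside it stands a reaction energy of 11.2 kcal/mol at B3LYP-D3(BJ)/def2-SVP in the gas phase, in electronic energy, between the reactant and the product, each at its lowest located minimum.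

What does a swap of basis set do to these figures? Swapping the basis set brings a 30.9 kcal/mol barrier at B3LYP-D3(BJ)/def2-TZVP//B3LYP-D3(BJ)/def2-SVP in the gas phase, in electronic energy, above the reactant at its lowest located minimum. For the reaction, the same swap has a reaction energy of 10.6 kcal/mol at B3LYP-D3(BJ)/def2-TZVP//B3LYP-D3(BJ)/def2-SVP in the gas phase, in electronic energy, between the reactant and the product, each at its lowest located minimum. From B3LYP-D3(BJ)/def2-SVP to B3LYP-D3(BJ)/def2-TZVP//B3LYP-D3(BJ)/def2-SVP the barrier, counted from the reactant at its lowest located minimum, falls by 1.9 kcal/mol; both barriers are in electronic energy in the gas phase.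

Now a second functional, taken with two basis sets. The first of these returns a 36.2 kcal/mol barrier at PBE0-D3(BJ)/def2-SVP//B3LYP-D3(BJ)/def2-SVP in the gas phase, in electronic energy, above the reactant at its lowest located minimum. Paired with it is a reaction energy of 11.2 kcal/mol at PBE0-D3(BJ)/def2-SVP//B3LYP-D3(BJ)/def2-SVP in the gas phase, in electronic energy, between the reactant and the product, each at its lowest located minimum. From B3LYP-D3(BJ)/def2-SVP to PBE0-D3(BJ)/def2-SVP//B3LYP-D3(BJ)/def2-SVP the barrier, counted from the reactant at its lowest located minimum, rises by 3.4 kcal/mol; both barriers are in electronic energy in the gas phase. The second basis set returns a 34.8 kcal/mol barrier at PBE0-D3(BJ)/def2-TZVP//B3LYP-D3(BJ)/def2-SVP in the gas phase, in electronic energy, above the reactant at its lowest located minimum. Its partner for the reaction is a reaction energy of 11.1 kcal/mol at PBE0-D3(BJ)/def2-TZVP//B3LYP-D3(BJ)/def2-SVP in the gas phase, in electronic energy, between the reactant and the product, each at its lowest located minimum. From B3LYP-D3(BJ)/def2-SVP to PBE0-D3(BJ)/def2-TZVP//B3LYP-D3(BJ)/def2-SVP the barrier, counted from the reactant at its lowest located minimum, rises by 2.0 kcal/mol; both barriers are in electronic energy in the gas phase.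

A third functional also comes with two basis sets. The first single point here yields a 40.7 kcal/mol barrier at M06-2X/6-31G(d)//B3LYP-D3(BJ)/def2-SVP in the gas phase, in electronic energy, above the reactant at its lowest located minimum. Next to that comes a reaction energy of 12.5 kcal/mol at M06-2X/6-31G(d)//B3LYP-D3(BJ)/def2-SVP in the gas phase, in electronic energy, between the reactant and the product, each at its lowest located minimum. From B3LYP-D3(BJ)/def2-SVP to M06-2X/6-31G(d)//B3LYP-D3(BJ)/def2-SVP the barrier, counted from the reactant at its lowest located minimum, rises by 7.9 kcal/mol; both barriers are in electronic energy in the gas phase. The last single point yields a 38.6 kcal/mol barrier at M06-2X/6-311+G(d,p)//B3LYP-D3(BJ)/def2-SVP in the gas phase, in electronic energy, above the reactant at its lowest located minimum. For the reaction it has a reaction energy of 10.3 kcal/mol at M06-2X/6-311+G(d,p)//B3LYP-D3(BJ)/def2-SVP in the gas phase, in electronic energy, between the reactant and the product, each at its lowest located minimum. From B3LYP-D3(BJ)/def2-SVP to M06-2X/6-311+G(d,p)//B3LYP-D3(BJ)/def2-SVP the barrier, counted from the reactant at its lowest located minimum, rises by 5.8 kcal/mol; both barriers are in electronic energy in the gas phase.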